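You have four bonds to watch in `C[C@@H:5]1[O:8][CH:7]=[C:1]1[N+](=O)[O-]>>C/[CH:5]=[C:1](\[N+](=O)[O-])[CH:7]=[O:8]`. O8-C5 breaks. O8-C7 rises to a double bond, C1-C5 rises to a double bond, and C7-C1 drops to a single bond. Look at the drawing again and you will see that each of these atom pairs is already bonded in the reactant, and only O8-C5 comes apart.

What sits on the reacting atoms? The ring as drawn has four atoms, one of them oxygen. C5 carries the methyl group and a hydrogen, C7 carries a hydrogen, and C1 carries the nitro group. In the product, `C/[CH:5]=[C:1](/[CH:7]=[O:8])[N+](=O)[O-]`, the ring is gone, and C7 and O8 make up a carbonyl group.

The step drawn here, read from left to right, is a four-electron ring opening of a 2H-oxete.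

So what should you ask? How far has O8-C5 stretched at the transition state? Do the other three bonds move with it? Which end of the breaking bond takes up charge?

Start with the breaking bond. Throughout, by bond order is meant the Wiberg bond order in the IAO basis, by charge the IAO charge, at B3LYP-D3(BJ)/def2-SVP. The path starts with O8-C5 at 1.50 Å at the reactant end of the path and reaches O8-C5 at 2.02 Å at the transition state. How much of that bond remains at the saddle point? The calculation finds an O8-C5 bond order of 0.48, and O8-C5 has covered 49% of the way to its product bond order.

And the rest of the ring? The saddle point has an O8-C7 bond order of 1.47, a C1-C5 bond order of 1.17 and a C7-C1 bond order of 1.38.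

Now the charges, atom by atom. The oxygen carries -0.33 e on O8 at the reactant end of the path and -0.39 e on O8 at the transition state. Its carbon partner carries 0.12 e on C5 at the reactant end of the path and 0.13 e on C5 at the transition state.

Where does all this place the saddle point between the two ends? The transition state is central, and the path has a single stage.

Only now do you turn to energies. For these, barriers are counted from the minimum at the reactant end of the path; unless something else is named they are given in electronic energy, in the gas phase, at ωB97M-V/def2-TZVP//B3LYP-D3(BJ)/def2-SVP. How high is the climb? The calculation puts it at a 22.3 kcal/mol barrier in electronic energy above the minimum at the reactant end of the path at ωB97M-V/def2-TZVP//B3LYP-D3(BJ)/def2-SVP in the gas phase. And where does the step end? It closes with a reaction energy of -21.5 kcal/mol in electronic energy between the minima at the two ends of the path at ωB97M-V/def2-TZVP//B3LYP-D3(BJ)/def2-SVP in the gas phase.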